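`Fc1cc(F)cc(/[CH:6]=[CH:8]/[CH2:2][N:5]=[N+:3]=[N-:9])c1`

The bonds to make and to break, N9-C6 and N5-C2, are read from the reaction `Fc1cc(F)cc(/[CH:6]=[CH:8]/[CH2:2][N:5]=[N+:3]=[N-:9])c1>>Fc1cc(F)cc([C@@H:6]([N:9]=[N+:3]=[N-:5])[CH:8]=[CH2:2])c1`. The step drawn here, read from left to right, is a [3,3]-sigmatropic shift of an allylic azide (Winstein rearrangement). On the left stands an open-chain azide. Its chain runs from a difluorophenyl ring through C6, C8 and C2 to N5, and the two fluorines stand meta to the ring carbon that bears C6. C6 and C8 each carry one hydrogen and share a double bond, drawn trans; C2 is a methylene group bonded to N5. The azide unit runs N5, N3, N9, with the formal positive charge on the central N3 and the formal negative charge on the terminal N9. On the right stands an isomer with its azide unit on C6. C6 bears the ring, one hydrogen, C8 and N9, and it is a stereocentre, drawn with one configuration. C8 and C2 form a vinyl group at the end of the chain, with two hydrogens on C2. In this azide unit N9 is the inner nitrogen, bonded to carbon, and the terminal N5 bears the formal negative charge. N9-C6 is the new bond on the product side, and N5-C2 is gone. C2-C8 rises to a double bond, and C8-C6 drops to a single bond. All energies are electronic energies in the gas phase; reaction energies are differences between the reactant and the product, each at its lowest located minimum; the geometries come from B3LYP-D3(BJ)/def2-SVP and stay the same at both levels. At M06-2X/def2-TZVP this step's reaction energy is 3.1 kcal/mol; at ωB97M-V/def2-TZVP it is 2.3 kcal/mol: a shift of -0.8 kcal/mol. Within the class, over 108 counted steps, the same change of level shifts the reaction energy by -0.7 kcal/mol in the median, by -1.0 kcal/mol to -0.1 kcal/mol in eight of ten; among those counted, this step lies inside that span. Given a further step of the class, the reaction energy at ωB97M-V/def2-TZVP is estimated as the one at M06-2X/def2-TZVP less 0.7 kcal/mol, usually to within 0.6 kcal/mol, that span's farthest reach from its median; what the margin covers is the shift's spread among the counted steps, not the error of either level. For this step the rule yields 3.1 kcal/mol less 0.7 kcal/mol, that is 2.4 kcal/mol, against 2.3 kcal/mol at ωB97M-V/def2-TZVP; 0.1 kcal/mol apart, inside the margin.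

How often such an estimate holds was counted on some computed cases of the class; for further cases it may hold less often.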